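Look at the groups on the reacting atoms in `CC[C:7]#[N+:6][CH2-:8].C1[CH:9]=[CH:3]1>>CC[C:7]1=[N:6][CH2:8][C@@H:3]2C[C@H:9]12`: an ethyl group sits on C7, C8 is a methylene end, and C3 and C9 each carry one hydrogen. The step drawn here, read from left to right, is a 1,3-dipolar cycloaddition of a nitrile ylide to an alkene. What are the two molecules on the left? One is the ylide, a carbon-nitrogen-carbon unit with a formal positive charge on N6 and a formal negative charge on C8. The other is cyclopropene, a three-membered ring whose double bond joins C9 and C3, with a methylene carbon as its third ring atom. What stands on the right? You find one neutral bicycle: a five-membered ring holding one nitrogen, fused to a three-membered ring. Which bonds are new? C7-C9 forms, and C8-C3 forms. What is gone? C9-C3 drops to a single bond, and the carbon-nitrogen triple bond of the ylide is drawn as a double bond in the product. A reaction energy is the difference between the separate, relaxed molecules of the two sides; all energies are electronic energies in the gas phase; one set of geometries, optimised at B3LYP-D3(BJ)/def2-SVP, serves both levels. This step's reaction energy is -93.5 kcal/mol at B3LYP/def2-SVP and -99.2 kcal/mol at B3LYP-D3(BJ)/def2-SVP: the reaction energy shifts by -5.7 kcal/mol. Within the class, over 262 counted steps, shifts run from -9.0 kcal/mol to -6.1 kcal/mol in eight cases of ten, with a median of -7.4 kcal/mol; this step, one of those counted, lies over that span. For a further step of this class, take 7.4 kcal/mol off its reaction energy at B3LYP/def2-SVP to estimate the one at B3LYP-D3(BJ)/def2-SVP; the margin is 1.6 kcal/mol (how far the span above reaches from its median); the margin is on the shift between the two levels alone, not on how accurate either level is. On this step: -93.5 kcal/mol less 7.4 kcal/mol gives -100.9 kcal/mol, where B3LYP-D3(BJ)/def2-SVP gives -99.2 kcal/mol, 1.7 kcal/mol away, outside the margin.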